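`C[CH:2]=[CH2:8].C[C:4](=[O:1])[O:6][OH:5]>>C[C@@H:2]1[CH2:8][O:5]1.C[C:4]([OH:1])=[O:6]`

`[CH2:8]=[CH2:2].C[C:4](=[O:1])[O:6][OH:5]>>[CH2:8]1[CH2:2][O:5]1.C[C:4]([OH:1])=[O:6]`

As drawn, from left to right, either reaction is an epoxidation of an alkene by a peracid (the Prilezhaev reaction).

Both reactions use the same oxidant, peracetic acid, in which C4 carries the double-bonded O1 and the single-bonded O6, and O6 is joined to O5, which bears H5. The alkene is propene in the methyl member and ethene in the hydrogen member, and in each the double bond runs between C2 and C8. In both, C8-O5 and C2-O5 form and O5-O6 breaks. O5-H5 breaks and H5-O1 forms. C8-C2 drops to a single bond, C4-O1 drops to a single bond and O6-C4 rises to a double bond. The one group that differs stands on C2, an atom that gains a bond to O5: a methyl group in the methyl member, a hydrogen in the hydrogen member. Each reaction gives acetic acid and a three-membered ring of C2, C8 and O5: propylene oxide in the methyl member, ethylene oxide in the hydrogen member.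

Both members' barriers are counted from the separated molecules; gaps of 1.0 kcal/mol or less are left uncalled; the barriers are given at B3LYP-D3(BJ)/def2-SVP, in the gas phase, all of them; both kinds of energy are computed on one set of geometries, optimised at B3LYP-D3(BJ)/def2-SVP, with the harmonic frequencies from there; a zero-point-corrected energy holds the electronic energy and the zero-point energy of the harmonic vibrations.

In electronic energy, the methyl member has a barrier of 13.4 kcal/mol and the hydrogen member one of 16.0 kcal/mol; the methyl member's is the lower by 2.6 kcal/mol.

In the zero-point-corrected energy one finds a barrier of 13.4 kcal/mol for the methyl member and of 16.2 kcal/mol for the hydrogen member, a gap of 2.8 kcal/mol with the methyl member as the lower.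

Going from electronic energy to the zero-point-corrected energy, the barrier of the methyl member moves by 0.0 kcal/mol, that of the hydrogen member by +0.2 kcal/mol; the gap between the two, counted as the hydrogen member's barrier less the methyl member's, changes from +2.6 kcal/mol to +2.8 kcal/mol, by 0.2 kcal/mol.

With 551 pairs of 404 reactions of this class counted, the median size of a barrier's move is 0.2 kcal/mol, that of a gap's move 0.1 kcal/mol; 0.3 kcal/mol or less is the move of eight gaps in ten; among the 390 pairs with a called gap in electronic energy the order is the same in the zero-point-corrected energy for 380, the other way round for none and too close to call for 10; this pair is one of those counted.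

When a further pair of the class is taken up, carry the gap over from electronic energy to the zero-point-corrected energy unchanged and allow 0.3 kcal/mol, which covers eight cases of ten; the barriers themselves move at least twice as far: 0.2 kcal/mol in the median against 0.1 kcal/mol; the 0.3 kcal/mol comes from the spread of the gaps' moves and says nothing of the error of the harmonic treatment.

With 0.2 kcal/mol, the move of this pair's gap lies within the allowance of 0.3 kcal/mol; and the order stands: the lower barrier is the methyl member's in electronic energy and in the zero-point-corrected energy.

How often such an estimate holds was counted on some computed cases of the class; for further cases it may hold less often.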